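Let us begin with what the forecaster could see, and what not. It had the two drawn structures, the list of bonds that change, the method and the medium. It had no energy, no length and no bond order from any calculation. You are in the same position for the next few minutes, so look at the reactant with me: `C[C:8]1(C)[C@@H:3](C)[C@@H:2]1[CH:1]=O`. It is a ring of three carbon atoms, C8, C3 and C2. C8 carries two methyl groups, C3 carries one, and C2 carries the formyl carbon C1. The product is `C[C:8](C)=[CH:2][C@@H:3](C)[CH:1]=O`, an open chain.

What has to happen between the two drawings? C3-C1 forms. C8-C3 breaks, and that opens the ring. C2-C1 breaks, so the formyl group leaves its old carbon. C8-C2 rises to a double bond. The link between C2 and C3 stays as it is. The reacting atoms C1, C2, C3 and C8 form a ring of four atoms at the transition state.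

Now the forecast. The forecaster reasoned that the formyl group should migrate readily, since its carbonyl could spread out whatever charge or spin develops on C1 during the shift. It pictured C1 bridging C2 and C3 in a three-centre arrangement, and it expected both of these contacts to be stretched well beyond ordinary single bonds. Of the two, the breaking bond was expected to be the shorter one. The forecaster argued that breaking a ring bond and the bond to the migrating group in one act should be costly with no lone pair to push electrons. It thought that opening the small ring would pay back only part of that cost. The barrier it guessed followed from this weighing. The forecaster judged that bond breaking and bond making would be balanced at the saddle point, so it expected a central transition state.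

Then to the calculation, geometry before energy. Where does the migrating carbon sit at the saddle point? Start with the new bond: the optimised structure has C3-C1 at 1.65 Å at the transition state, to be set beside C3-C1 at 1.52 Å at the product end of the path. The blind forecast of 2.15 Å for C3-C1 at the transition state was 0.50 Å too long.

And the bond that C1 has to give up? In the reactant you find C2-C1 at 1.48 Å at the reactant end of the path, and the saddle point has C2-C1 at 1.53 Å at the transition state. On this length, the forecast of 2.02 Å for C2-C1 was 0.49 Å too long.

What about the ring bond? The same structure shows C8-C3 at 2.25 Å, against C8-C3 at 1.50 Å at the reactant end of the path.

Lengths are one measure, and bond orders are another. A word on definitions: bond orders are Wiberg bond orders in the IAO basis and charges are IAO charges. The computed values are a bond order of 0.71 for C3-C1 at the transition state and a bond order of 0.87 for C2-C1. For the ring bond the calculation finds a bond order of 0.34 for C8-C3, and for the growing double bond a bond order of 1.27 for C8-C2.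

How far has each bond come on its way? C3-C1 stands at 73% of its change in bond order, and C8-C3 stands at 65% of its change in bond order. C2-C1 stands at 18% of its change in bond order. As for the sequence, along the path C2-C1 lags behind C3-C1, and along the path C2-C1 lags behind C8-C3. The path runs in one stage. Averaged over the set, the three forming and breaking bonds have made 52% of their change in bond order on average at the transition state. That brings you to the position of the saddle point: the blind forecast that the transition state would be central holds: this is a central transition state.

The energies remain. You need a convention for them: unless something else is named, an energy here is an electronic energy at B3LYP-D3(BJ)/def2-SVP in the gas phase, and a barrier is counted from the minimum at the reactant end of the path. Between the two ends of the path there is a reaction energy in electronic energy between the minima at the two ends of the path at B3LYP-D3(BJ)/def2-SVP in the gas phase that comes to -2.0 kcal/mol. How high is the climb from the ring to the saddle point? The path has a barrier of 69.3 kcal/mol in electronic energy above the minimum at the reactant end of the path at B3LYP-D3(BJ)/def2-SVP in the gas phase. The blind forecast of 42.0 kcal/mol for the barrier in electronic energy above the minimum at the reactant end of the path at B3LYP-D3(BJ)/def2-SVP in the gas phase was 27.3 kcal/mol too low.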